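Start with what the drawing gives. The azide `COC(=O)[N:8]=[N+:7]=[N-:5]` has a methoxycarbonyl group on N8, with N7 in the middle of the chain and a bare nitrogen, N5, at the other end. With labels, the carbamoyl reaction is `COC(=O)[N:8]=[N+:7]=[N-:5].NC(=O)[CH:1]=[CH2:9]>>COC(=O)[N:8]1[N:7]=[N:5][C@@H:1](C(N)=O)[CH2:9]1`, and the methyl reaction is `COC(=O)[N:8]=[N+:7]=[N-:5].C[CH:1]=[CH2:9]>>COC(=O)[N:8]1[N:7]=[N:5][C@H:1](C)[CH2:9]1`. The alkene is `[CH2:9]=[CH:1]C(N)=O` in one and `[CH2:9]=[CH:1]C` in the other. Both alkenes have a bare methylene end, C9, and a substituted carbon, C1, and the one thing changed is the group on C1: carbamoyl in one reaction, methyl in the other. N8-C9 forms, N5-C1 forms, and C9-C1 and N7-N8 each drop to a single bond. The new ring holds five atoms. The changed group sits directly on an atom that gains a bond.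

The forecaster reasoned that the acyl group on the azide would leave it electron-poor and able to work with either kind of partner. A methyl group should shift the alkene orbitals only slightly, with no conjugation to draw on. The carbamoyl group should pull the empty alkene orbital down; the forecaster mistakenly took it to raise the filled one a little, when such an acceptor lowers that one too, and on that premise expected it to strengthen both pairings of frontier orbitals with the azide. The forecaster expected costs on the other side: lost conjugation at the transition state, some distortion of the alkene, and a carbonyl-bearing carbon next to N5, an orientation that it mistakenly thought the amide would not favour, though this is the one that such an acceptor usually favours with an azide. It concluded that the carbamoyl member would have the lower barrier, and it expected those costs to limit the gap.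

Here the level is ωB97M-V/def2-TZVP//B3LYP-D3(BJ)/def2-SVP in the gas phase, energies are told in electronic energy and a barrier is measured from the separated molecules, save where something else is named. The blind forecast that the carbamoyl member would have the lower barrier holds: the barrier in electronic energy above the separated molecules at ωB97M-V/def2-TZVP//B3LYP-D3(BJ)/def2-SVP in the gas phase for the methyl member, 21.1 kcal/mol, is higher than that for the carbamoyl member, 17.5 kcal/mol. Put as one difference between the two members, the barrier in electronic energy above the separated molecules at ωB97M-V/def2-TZVP//B3LYP-D3(BJ)/def2-SVP in the gas phase of the carbamoyl member lies 3.6 kcal/mol below that of the methyl member. Turning to the size of that difference, the blind forecast of 1.5 kcal/mol for the gap by which the carbamoyl member would lie below the other, both barriers taken in electronic energy above the separated molecules at ωB97M-V/def2-TZVP//B3LYP-D3(BJ)/def2-SVP in the gas phase, came out 2.1 kcal/mol too small.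

Now the transition states. The group stands on C1. The bond to ask about next is N5-C1. N5-C1 at the transition state of the methyl member, 2.15 Å, is shorter than that bond at the transition state of the carbamoyl member, 2.24 Å. The bond at the other carbon is N8-C9. N8-C9 at the transition state of the carbamoyl member, 2.09 Å, is shorter than that bond at the transition state of the methyl member, 2.17 Å. Within the carbamoyl member, N8-C9 at the transition state of the carbamoyl member, 2.09 Å, is shorter than N5-C1, 2.24 Å. Within the methyl member, N8-C9 at the transition state of the methyl member, 2.17 Å, and N5-C1, 2.15 Å, are about the same.

For how far the bonds have come, bond orders are Wiberg bond orders in the IAO basis, at B3LYP-D3(BJ)/def2-SVP. At the transition state of the carbamoyl member, N8-C9 and N5-C1 are about equally far along. The transition state is early in both members, and the two members are about the same in the mean share of their change in bond order that the two forming bonds have made and the synchronicity, all at the transition state.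

At the far end of the step, the reaction energy in electronic energy between the separate, relaxed molecules of the two sides at ωB97M-V/def2-TZVP//B3LYP-D3(BJ)/def2-SVP in the gas phase for the methyl member, -32.2 kcal/mol, and that for the carbamoyl member, -32.4 kcal/mol, are about the same. Back at the two barriers, the barrier in electronic energy above the separated molecules at B3LYP-D3(BJ)/def2-SVP in the gas phase for the methyl member, 13.9 kcal/mol, is higher than that for the carbamoyl member, 10.4 kcal/mol.

Which way does the N5-C1 distance go with the barrier in this pair?

In this pair the lower barrier in electronic energy above the separated molecules at ωB97M-V/def2-TZVP//B3LYP-D3(BJ)/def2-SVP in the gas phase goes with the longer N5-C1 distance at the transition state.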